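`C[C:1]#[N+:3][S-:5].FC(F)(F)[C:8]#[CH:2]>>C[c:1]1[n:3][s:5][cH:2][c:8]1C(F)(F)F`

`Fc1cc(F)cc([C:1]#[N+:3][S-:5])c1.FC(F)(F)[C:8]#[CH:2]>>Fc1cc(F)cc(-[c:1]2[n:3][s:5][cH:2][c:8]2C(F)(F)F)c1`

The two reactions drawn here belong to one class: read from left to right, each is a 1,3-dipolar cycloaddition of a nitrile sulfide to an alkyne.

Single change between the two: the group on C1. The methyl member has a methyl group there; the 3,5-difluorophenyl member has a benzene ring joined to C1 through one ring carbon, with fluorine on ring positions three and five, counted from that carbon. The rest of the drawing is the same in both. Each nitrile sulfide is a chain of C1, N3 and S5, with C1 triple-bonded to N3, a formal plus charge on N3 and a formal minus charge on S5. The partner is the same alkyne in both reactions: C8 and C2 are joined by a triple bond, C8 carries a trifluoromethyl group and C2 carries a hydrogen.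

Two bonds form, the same two in both reactions: C1-C8 and S5-C2. No bond is drawn as breaking. C1-N3 and C8-C2 are triple bonds on the left of the drawing and ring bonds on the right. The changed group sits directly on C1, a reacting atom that gains a bond.

Both products are isothiazoles, with a five-membered ring running C1, N3, S5, C2, C8 and back to C1, and no formal charges. On that ring, C1 keeps the changed group, C8 keeps the trifluoromethyl group and C2 keeps its hydrogen.

Either member's barrier starts from the separated molecules; every barrier below is an electronic energy in the gas phase; one set of geometries, from B3LYP-D3(BJ)/def2-SVP, serves both levels; no lower barrier is named where the two lie within 1.0 kcal/mol.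

At M06-2X/def2-TZVP, the methyl member has a barrier of 6.9 kcal/mol and the 3,5-difluorophenyl member one of 8.8 kcal/mol; the methyl member's is the lower by 1.9 kcal/mol.

At ωB97M-V/def2-TZVP the barrier is 5.8 kcal/mol for the methyl member and 6.6 kcal/mol for the 3,5-difluorophenyl member; the gap, 0.8 kcal/mol, is too close to call.

The methyl member's barrier moves by -1.1 kcal/mol from M06-2X/def2-TZVP to ωB97M-V/def2-TZVP, the 3,5-difluorophenyl member's by -2.2 kcal/mol; taken as the 3,5-difluorophenyl member's barrier less the methyl member's, the gap is +1.9 kcal/mol at M06-2X/def2-TZVP and +0.8 kcal/mol at ωB97M-V/def2-TZVP, a move of 1.1 kcal/mol.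

Among 363 counted pairs that 281 reactions of the class form, barriers move by 1.9 kcal/mol in the median, gaps by 0.1 kcal/mol, each taken without its sign; in eight of ten pairs the gap moves by 0.4 kcal/mol at most; counted over the 131 pairs whose gap is called at M06-2X/def2-TZVP: the same order at ωB97M-V/def2-TZVP in 108, the other order in none, too close to call in 23; this pair is one of those counted.

When a further pair of the class is taken up, carry the gap over from M06-2X/def2-TZVP to ωB97M-V/def2-TZVP unchanged and allow 0.4 kcal/mol, which covers eight cases of ten; the barriers themselves move at least twice as far: 1.9 kcal/mol in the median against 0.1 kcal/mol; none of these numbers says how accurate either level is.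

Here the gap moves by 1.1 kcal/mol, which is beyond the allowance of 0.4 kcal/mol; the pair's order, called at M06-2X/def2-TZVP, comes too close to call at ωB97M-V/def2-TZVP.

How often such an estimate holds was counted on some computed cases of the class; for further cases it may hold less often.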